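I start with the frontier orbitals of the two molecules in this step: `C[C:1]#[N+:4][O-:3].COc1ccc([N:8]=[C:9]=O)cc1>>COc1ccc(-[n:8]2[c:1](C)[n:4][o:3][c:9]2=O)cc1`. Partner A is `C[C:1]#[N+:4][O-:3]`, which bears C1, O3 and N4, and partner B is `COc1ccc([N:8]=[C:9]=O)cc1`, which bears N8 and C9. As drawn, from left to right, this step is a 1,3-dipolar cycloaddition of a nitrile oxide to an isocyanate. I want to see which pairing of filled and empty orbitals lies closest. Partner A has the HOMO of partner A at -6.8 eV at B3LYP-D3(BJ)/def2-SVP and the LUMO of partner A at 0.8 eV at B3LYP-D3(BJ)/def2-SVP. Partner B has the HOMO of partner B at -6.0 eV at B3LYP-D3(BJ)/def2-SVP and the LUMO of partner B at -0.7 eV at B3LYP-D3(BJ)/def2-SVP. I pair them both ways. The gap from the HOMO of partner B to the LUMO of partner A at B3LYP-D3(BJ)/def2-SVP, 6.8 eV, is larger than the gap from the HOMO of partner A to the LUMO of partner B at B3LYP-D3(BJ)/def2-SVP, 6.2 eV.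

Now I turn to the drawn bonds. C1 carries the methyl group and is triple-bonded to N4. N4 carries O3. N8 carries the ring with the methoxy group, and C9 stands between N8 and a doubly bonded oxygen. Two bonds form: C1-N8 and O3-C9. No bond breaks as drawn. The product holds a five-membered ring of N8, C1, N4, O3 and C9.

So my questions are clear. Does the path pass through an intermediate? What does the saddle point look like? How high does it lie, and where does the step end?

I take the path itself next. The path runs in one stage. The saddle point has a single imaginary frequency of 468i cm-1. Of the stretching of the two forming bonds in the imaginary mode, C1-N8 makes up 53%. In the optimised structure the reacting atoms form a ring of five atoms, with lengths of 2.19 Å for C1-N8 and 2.04 Å for O3-C9 at the transition state. I set these beside the finished ring, which has C1-N8 at 1.38 Å at the product end of the path and O3-C9 at 1.36 Å.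

I need a yardstick for progress. By bond order is meant the Wiberg bond order in the IAO basis, by charge the IAO charge, at B3LYP-D3(BJ)/def2-SVP. How far have the new bonds come? The computed structure has C1-N8 with a bond order of 0.24 at the transition state and O3-C9 with a bond order of 0.28. The two forming bonds have made 24% of their change in bond order on average. I commit to the position on the path: the transition state is early. And the bonds present from the start? At this point I read N4-O3 with a bond order of 1.30 at the transition state, C1-N4 with a bond order of 2.19 and N8-C9 with a bond order of 1.67.

What happens to the charges on the atoms of the new carbon-nitrogen bond? Partner A shows a charge of 0.00 e on C1 at the reactant end of the path beside a charge of 0.14 e on C1 at the transition state. Partner B shows a charge of -0.29 e on N8 at the reactant end of the path beside a charge of -0.32 e on N8 at the transition state.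

Now I come to the heights. Unless the sentence names something else, read every energy as electronic energy at ωB97M-V/def2-TZVP on geometries from B3LYP-D3(BJ)/def2-SVP in the gas phase and every barrier as measured from the separated molecules. How high is the climb? The calculation gives a 19.6 kcal/mol barrier in electronic energy above the separated molecules at ωB97M-V/def2-TZVP//B3LYP-D3(BJ)/def2-SVP in the gas phase. Where does the step end? The finished ring comes out with a reaction energy of -57.1 kcal/mol in electronic energy between the separate, relaxed molecules of the two sides at ωB97M-V/def2-TZVP//B3LYP-D3(BJ)/def2-SVP in the gas phase.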